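`O=[C:3]=[CH:7]F.CCOC[CH:8]=[O:5]>>CCOC[C@H:8]1[C@H:7](F)[C:3](=O)[O:5]1`

`O=[C:3]=[CH:7]Cl.CCOC[CH:8]=[O:5]>>CCOC[C@@H:8]1[C@@H:7](Cl)[C:3](=O)[O:5]1`

As drawn, from left to right, either reaction is a [2+2] cycloaddition of a ketene with a carbonyl compound to a beta-lactone.

One atom separates the two: the fluoro member has fluorine on C7 of the ketene, and the chloro member has chlorine on that same carbon. The rest of the drawing is shared. In each ketene, C7 also carries one hydrogen and is double-bonded to C3, and C3 is double-bonded to an oxygen that stays a carbonyl oxygen throughout. The partner in both members is ethoxyacetaldehyde: an ethyl group on an ether oxygen, then a methylene, then the aldehyde carbon C8 with its hydrogen and its carbonyl oxygen O5. C7-C8 forms, joining the ketene's substituted carbon to the aldehyde carbon. C3-O5 forms, joining the ketene's carbonyl carbon to the aldehyde oxygen. C7-C3 drops to a single bond, and C8-O5 drops to a single bond. The changed halogen therefore sits directly on a reacting atom, C7, one of the two carbons joined by the new carbon-carbon bond. The product of each member holds a four-membered ring. Going round it: O5 to C3, C3 to C7, C7 to C8, C8 back to O5. The halogen stays on C7, the ethoxymethyl group sits on C8, and C3 is the lactone carbonyl carbon.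

The barriers are told in electronic energy, in the gas phase; which barrier is the lower is said only for gaps over 1.0 kcal/mol; each structure is the one optimised at B3LYP-D3(BJ)/def2-SVP, whatever the level of its energy; the two barriers have one kind of zero: the separated molecules.

At B3LYP/def2-SVP one finds a barrier of 13.7 kcal/mol for the fluoro member and of 19.0 kcal/mol for the chloro member; between the two lies a gap of 5.3 kcal/mol, the fluoro member being the lower.

At B3LYP-D3(BJ)/def2-SVP the calculation gives 8.7 kcal/mol for the fluoro member and 12.2 kcal/mol for the chloro member; the gap is 3.5 kcal/mol, and the lower barrier is the fluoro member's.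

The barriers move by -5.0 kcal/mol for the fluoro member and by -6.8 kcal/mol for the chloro member between B3LYP/def2-SVP and B3LYP-D3(BJ)/def2-SVP; the chloro member's barrier less the fluoro member's makes a gap of +5.3 kcal/mol before the change and of +3.5 kcal/mol after, a move of 1.8 kcal/mol.

With 461 pairs of 357 reactions of this class counted, 5.6 kcal/mol is the median size of a barrier's move and 0.7 kcal/mol that of a gap's; eight of ten gaps move by 1.4 kcal/mol or less; where the gap is called at B3LYP/def2-SVP, in 356 pairs, the order holds at B3LYP-D3(BJ)/def2-SVP in 318, turns in 1 and is too close to call in 37; this pair is one of those counted.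

As for a further pair of this class, take the gap at B3LYP/def2-SVP as the estimate of the gap at B3LYP-D3(BJ)/def2-SVP, usually to within 1.4 kcal/mol; the barriers themselves move at least twice as far: 5.6 kcal/mol in the median against 0.7 kcal/mol; the 1.4 kcal/mol comes from the spread of the gaps' moves and holds nothing of the error of either level.

The gap of this pair moves by 1.8 kcal/mol, which lies beyond the 1.4 kcal/mol of eight in ten; the fluoro member has the lower barrier at B3LYP/def2-SVP and at B3LYP-D3(BJ)/def2-SVP alike: the order holds.

How often such an estimate holds was counted on some computed cases of the class; for further cases it may hold less often.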